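Before anything is claimed, look at what is drawn. For the trifluoroacetyl member the reaction is `C/[N:4]=[N+:1](\C)[N-:2]C(=O)C(F)(F)F.N#CC[C:9]#[CH:8]>>C[N:4]1[N:1](C)[N:2](C(=O)C(F)(F)F)[C:9](CC#N)=[CH:8]1`. The acetyl member is the same reaction with `C/[N:4]=[N+:1](\C)[N-:2]C(C)=O` in place of `C/[N:4]=[N+:1](\C)[N-:2]C(=O)C(F)(F)F`, and the partner in both is the alkyne `[CH:8]#[C:9]CC#N`. What sits on the reacting atoms? N2 carries the acyl group, while N1 and N4 each carry a methyl group. On the alkyne, C8 bears a hydrogen and C9 bears the cyanomethyl group. Two bonds form, N4-C8 and N2-C9. The drawn product has a ring of five atoms. The group that varies stands on N2 itself, an atom that gains a bond, and the variation lies at the carbon of the carbonyl: a methyl group in one member, a trifluoromethyl group in the other.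

What should such a change do to the barrier? The forecaster reasoned that the three-nitrogen dipole would act as the nucleophile toward the triple bond. It expected the acyl group to draw the negative charge of N2 into the carbonyl, and it thought a trifluoromethyl group would strengthen that pull. N2 should then be a weaker nucleophile toward C9, and the starting molecule should have more stabilisation to surrender on the way to the transition state. The forecaster concluded that the acetyl member would have the lower barrier, and it guessed the size of the gap.

Here the level is ωB97M-V/def2-TZVP//B3LYP-D3(BJ)/def2-SVP in the gas phase, energies are told in electronic energy and a barrier is measured from the separated molecules, save where something else is named. The blind forecast that the acetyl member would have the lower barrier holds: the barrier in electronic energy above the separated molecules at ωB97M-V/def2-TZVP//B3LYP-D3(BJ)/def2-SVP in the gas phase for the acetyl member, 6.7 kcal/mol, is lower than that for the trifluoroacetyl member, 8.7 kcal/mol. In the calculation, the barrier in electronic energy above the separated molecules at ωB97M-V/def2-TZVP//B3LYP-D3(BJ)/def2-SVP in the gas phase of the acetyl member lies 2.0 kcal/mol below that of the trifluoroacetyl member. On the size of that gap, the blind forecast of 2.0 kcal/mol for the gap by which the acetyl member would lie below the other, both barriers taken in electronic energy above the separated molecules at ωB97M-V/def2-TZVP//B3LYP-D3(BJ)/def2-SVP in the gas phase, came out exactly right, which counts as a hit.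

A barrier alone leaves the bonds themselves unexamined, and the transition states have to be looked at. By bond order is meant the Wiberg bond order in the IAO basis, at B3LYP-D3(BJ)/def2-SVP. The group that varies stands on N2. The next bond to ask about is N2-C9. What does the pair show there? The two members are about the same in the N2-C9 distance, the share of its change in bond order that N4-C8 has made and the share of its change in bond order that N2-C9 has made, all at the transition state. And what of N4-C8, at the other end of the three-nitrogen chain? N4-C8 at the transition state of the trifluoroacetyl member, 2.06 Å, is shorter than that bond at the transition state of the acetyl member, 2.11 Å.

How do the two forming bonds compare inside each member? N2-C9 at the transition state of the trifluoroacetyl member, 2.20 Å, is longer than N4-C8, 2.06 Å, and N2-C9 at the transition state of the acetyl member, 2.20 Å, is longer than N4-C8, 2.11 Å. Distance is one thing and progress in bond order another, and a sceptic wants both. N4-C8 and N2-C9 are about equally far along at the transition state of the trifluoroacetyl member, and N4-C8 and N2-C9 are about equally far along at the transition state of the acetyl member. Where on the path does this point lie? The transition state is early in both members.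

Where does the step end? Once the ring is closed, the reaction energy in electronic energy between the separate, relaxed molecules of the two sides at ωB97M-V/def2-TZVP//B3LYP-D3(BJ)/def2-SVP in the gas phase for the trifluoroacetyl member, -64.8 kcal/mol, is higher than that for the acetyl member, -68.8 kcal/mol.

One question remains: what do the barriers look like with the method that optimised the geometries? The barrier in electronic energy above the separated molecules at B3LYP-D3(BJ)/def2-SVP in the gas phase for the acetyl member, 0.6 kcal/mol, is lower than that for the trifluoroacetyl member, 2.1 kcal/mol.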